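Note to self, the groups around the reacting atoms come straight off the drawing: `COC(=O)c1ccc([C:3](=[CH2:9])[N-:7][N+:8]#[C:1]C)cc1>>COC(=O)c1ccc([C:3]2=[N:7][N:8]=[C:1](C)[CH2:9]2)cc1`. As drawn, from left to right, this step is a 1,5-electrocyclisation of an N-vinyl nitrile imine.

C3 is the hub of the reactant: it carries the benzene ring, whose opposite position holds the methyl ester group, a doubly bonded terminal methylene, C9, and N7. C9 bears two hydrogens and has no other neighbour beyond C3. N7 has the formal negative charge and is joined by a single bond to N8, which has the formal positive charge. N8 is triply bonded to C1, and C1 carries a methyl group. So the reacting chain runs C9, C3, N7, N8, C1: five atoms, with the aryl group on C3 and the methyl group on C1, and its two ends are the methylene carbon and the carbon of the nitrile imine.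

One bond forms: C1-C9 closes the chain into a ring. C3-C9 drops to a single bond, and N7-C3 rises to a double bond. C1-N8 is drawn triple on the left and double on the right. N7-N8 is drawn single on both sides. The product is a neutral five-membered ring with its two nitrogens adjacent: C9 is now a ring methylene between C1 and C3, each of which carries its old substituent and a double bond to nitrogen.

Geometries from B3LYP-D3(BJ)/def2-SVP; on them electronic energies in the gas phase, barriers from the reactant at its lowest located minimum. This step's barrier reads 18.5 kcal/mol at B3LYP/def2-SVP and 17.2 kcal/mol at B3LYP-D3(BJ)/def2-SVP, a move by -1.3 kcal/mol. Of its class 52 steps are computed alike: for them that move has a median of -1.8 kcal/mol, and eight of ten lie between -2.0 kcal/mol and -1.2 kcal/mol: this step lies inside that span. For a next step of this class computed alike: add the class's median to the barrier at B3LYP/def2-SVP and allow for 0.6 kcal/mol: in eight of ten or more of these steps the sum lay that near the barrier at B3LYP-D3(BJ)/def2-SVP. For this step the sum is 16.7 kcal/mol and the barrier at B3LYP-D3(BJ)/def2-SVP 17.2 kcal/mol: 0.5 kcal/mol apart, within the allowance; taken as it is, the barrier at B3LYP/def2-SVP misses that at B3LYP-D3(BJ)/def2-SVP by 1.3 kcal/mol; this step is itself among the 52 steps counted.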